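On the left of `CS(=O)(=O)[C@@H:4]1[CH:2]=[CH:6][CH2:5]1>>CS(=O)(=O)/[CH:4]=[CH:2]\[CH:6]=[CH2:5]` a methylsulfonyl group sits on C4, and C4 also carries one hydrogen. The ring neighbours of C4 are C2 and C5. C5 is a plain methylene carbon with two hydrogens, while C2 and C6 are the two alkene carbons, each with one hydrogen. The starting material is a four-membered carbon ring holding one double bond. The sulfur is joined to that ring at C4 and nowhere else, and the methylsulfonyl group therefore stands right on one end of the bond between C4 and C5.

Now read across to the right-hand side. The ring is gone, and an open chain of four carbons stands in its place, running C4, C2, C6, C5, with the methylsulfonyl group still on C4 and a terminal methylene at C5. Both sides hold the same atoms, so this is the isomerisation of one molecule, a ring opening. Neither side as drawn bears a formal charge. The sulfur keeps its methyl group and both oxygens, and all the bond changes lie in the four carbons.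

Count the links along the chain. On the left, going from C4 to C5 through C2 and C6, they read single, double, single, and a further single bond closes the ring. On the right the same three links read double, single, double, and the closing bond has gone. One bond breaks, and the other three change order. The product is a diene with the methylsulfonyl group on one of its ends.

How high is the pass for this ring opening? Energies are electronic, at B3LYP-D3(BJ)/def2-SVP; the barrier is counted from the minimum at the reactant end of the path; each number in a solvent rests on single points at the gas-phase geometries and is set against the gas phase; 0.5 kcal/mol or less counts as about the same. The step in question takes the four-membered ring to the open chain. In the calculation this ring opening has a barrier of 34.1 kcal/mol in the gas phase. Acetonitrile raises the barrier by 0.7 kcal/mol in the conductor-like model and raises it by 1.4 kcal/mol in SMD. Toluene raises the barrier by 0.3 kcal/mol in the conductor-like model and raises it by 0.9 kcal/mol in SMD: the first counts as about the same as in the gas phase. Between the two solvents in the conductor-like model the barrier differs by 0.4 kcal/mol, which counts as about the same. The charges are IAO charges. The labelled atoms are the four carbons C2, C4, C5 and C6 as drawn: C4-C5 breaks, C4-C2 rises to a double bond, C6-C5 rises to a double bond and C2-C6 drops to a single bond. Signs aside, the labelled atoms bear about as much charge at the transition state as at the reactant end of the path. Of every 100 steps computed alike whose labelled atoms bear about as much charge, signs aside, at the transition state, acetonitrile in the conductor-like model lowers the barrier in 51, leaves it about the same in 33 and raises it in 16: this step is one of the 16 with the higher barrier; in SMD acetonitrile raises this step's barrier.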